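Looking at `FC(F)(F)/[C:4](=[CH:7]/[C:5](c1ccccc1Cl)=[O:1])[O:6][SiH3:2]>>FC(F)(F)[C:4](/[CH:7]=[C:5](/c1ccccc1Cl)[O:1][SiH3:2])=[O:6]`, which bonds change, and how far does the barrier of this step depend on the kind of calculation behind it?

One bond has to be made and one has to be broken: O1-Si2 forms and O6-Si2 breaks. As drawn, from left to right, this step is a 1,5-shift of a silyl group between the two oxygens of a silyl enol ether of a 1,3-dicarbonyl compound. Let us go through the structures slowly, reading them as drawn. The reactant has an open chain of three carbons, C4, C7 and C5. C4 carries a trifluoromethyl group and O6, and O6 carries the silyl group, whose silicon, Si2, bears three hydrogens. C4 is joined by a double bond to C7, which bears one hydrogen. C7 is joined by a single bond to C5. C5 is the carbonyl carbon of a ketone: it has a double bond to O1, and its remaining substituent is a phenyl ring with a chlorine atom on the ring carbon next to the one attached to C5. In the reactant, O1 is bonded to C5 alone.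

Four further bonds change their order in the same step. C5-C7 rises to a double bond and C4-O6 rises to a double bond, while O1-C5 drops to a single bond and C7-C4 drops to a single bond. The product carries the silyl group on O1, which makes C5 the silyl enol ether carbon, and it has a new ketone at C4, next to the trifluoromethyl group.

Geometries from B3LYP-D3(BJ)/def2-SVP; on them electronic energies in the gas phase, barriers from the reactant at its lowest located minimum. From M06-2X/def2-TZVP to ωB97M-V/def2-TZVP this step's barrier goes from 8.8 kcal/mol to 7.7 kcal/mol: by -1.1 kcal/mol. In its class, 100 steps computed alike, the same change comes to -1.3 kcal/mol in the median and to between -1.8 kcal/mol and -0.6 kcal/mol in eight of ten: this step lies inside that span. A next step of this class computed alike: its barrier at M06-2X/def2-TZVP plus the class's median, give or take 0.7 kcal/mol, is what to expect at ωB97M-V/def2-TZVP: it held in eight of ten or more of these steps. This step's own sum, 7.5 kcal/mol, misses its barrier at ωB97M-V/def2-TZVP by 0.2 kcal/mol: within the allowance; without the median added the miss is 1.1 kcal/mol; this step is itself among the 100 steps counted.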